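Which bonds have to be made and broken between the labelled atoms in `COC(=O)[C:9]#[N+:1][N-:8]C.CC(C)[C:4]#[C:6]C>>COC(=O)[c:9]1[n:1][n:8](C)[c:4](C(C)C)[c:6]1C`?

The step drawn here, read from left to right, is a 1,3-dipolar cycloaddition of a nitrile imine to an alkyne.

Two bonds have to be made, C9-C6 and N8-C4, and no pair of atoms bonded on the left is parted on the right. What is given up is multiple bonding in two places: C9-N1, a triple bond in the nitrile imine, and C6-C4, the triple bond of the alkyne, both stand as ring bonds in the product. One reactant, `C[N-:8][N+:1]#[C:9]C(=O)OC`, is an open chain with two formal charges, plus on N1 and minus on N8. Its carbon end C9 carries the ester group, and its nitrogen end N8 carries a methyl group. The other reactant, `C[C:6]#[C:4]C(C)C`, is an unsymmetrical internal alkyne: C4 carries an isopropyl group and C6 a methyl group. The product, `COC(=O)[c:9]1[n:1][n:8](C)[c:4](C(C)C)[c:6]1C`, is one neutral molecule, a pyrazole. Its five-membered ring runs through C9, N1, N8, C4 and C6, and it bears neither of the formal charges of the left-hand side. The new bonds place the ester-bearing C9 next to the methyl-bearing C6, and the isopropyl-bearing C4 next to the methyl-bearing N8.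

Geometries, harmonic frequencies and energies are all computed at B3LYP-D3(BJ)/def2-SVP in the gas phase; in this class two molecules become one; each reaction energy is the difference between the separate, relaxed molecules of the two sides: what the product side has, less what the reactant side has; free energies are for ideal gases at 298.15 K, each species at 1 atm. The electronic reaction energy of this step, -110.1 kcal/mol, becomes -89.1 kcal/mol in free energy: the correction amounts to +21.0 kcal/mol. Two molecules end as one, so free motion has turned into vibration: the entropy term alone comes to +17.0 kcal/mol; the remaining +4.0 kcal/mol of the correction comes from zero-point energy and thermal enthalpy. Taking every class together, over 22,021 computed steps in which two molecules become one, none larger than 28 non-hydrogen atoms, the corrections have their median at +18.1 kcal/mol; +16.1 kcal/mol to +19.7 kcal/mol holds four in five; for a similar step of a class not counted here: add 18.1 kcal/mol to its electronic reaction energy; margin 2.0 kcal/mol. The margin is too narrow for some kinds of joining, though, whose correction is only about 15 kcal/mol. Among 384 counted steps of this class the median correction is +20.0 kcal/mol; +18.5 kcal/mol to +21.5 kcal/mol holds four in five; the step told here stands inside that range. With the class known, add 20.0 kcal/mol to a further step's electronic reaction energy to get the one in free energy, with a margin of 1.5 kcal/mol, as far as that range reaches from the median; the two margins come from how far the corrections scatter; the error of the level itself is in neither. This step by the coarser rule: -92.0 kcal/mol, against -89.1 kcal/mol from the calculation, a gap of 2.9 kcal/mol, outside that rule's margin of 2.0 kcal/mol. With the class known, -110.1 kcal/mol plus 20.0 kcal/mol comes to -90.1 kcal/mol, which leaves 1.0 kcal/mol to the computed -89.1 kcal/mol, inside the class's margin of 1.5 kcal/mol; the nearer estimate is the class's.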